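The question is how high the barrier is on each of four rival paths from `C=C[C@H](F)CC(=C)F`, and what sets their transition states apart.

All four paths start from this structure and make and break the same bonds, and what differs between them is the name. The ring of six reacting atoms at the saddle point is chair or boat, and the alkene on the product side is an E-alkene or a Z-alkene. That gives the chair Z-alkene path, the boat Z-alkene path, the boat E-alkene path and the chair E-alkene path.

Take the chair Z-alkene path, drawn as `F[C@@H:3]([CH:2]=[CH2:4])[CH2:5][C:6](F)=[CH2:1]>>F/[CH:3]=[CH:2]\[CH2:4][CH2:1][C:6](F)=[CH2:5]`. Along the chain the carbons read C4, C2, C3, C5, C6, C1. C3 bears a fluorine and a hydrogen, and C6 bears the other fluorine. C4 and C1 are the two methylene ends, and these are the atoms that meet. C4-C1 forms and C3-C5 breaks. C2-C3 rises to a double bond and C5-C6 rises to a double bond, while C4-C2 drops to a single bond and C6-C1 drops to a single bond. The product is `C=C(F)CC/C=C\F` on the Z-alkene paths and `C=C(F)CC/C=C/F` on the E-alkene paths.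

What are the two distances at each transition state? How high is each barrier? Does the shape of the ring or the geometry of the alkene separate the barriers? Does any distance go with the barrier?

Start with the two chair paths: C4-C1 at the transition state of the chair Z-alkene path, 2.05 Å, and C3-C5, 2.03 Å, are about the same, and C4-C1 at the transition state of the chair E-alkene path, 2.06 Å, and C3-C5, 2.03 Å, are about the same. Then the two boat paths: C4-C1 at the transition state of the boat E-alkene path, 2.17 Å, and C3-C5, 2.14 Å, are about the same, while C4-C1 at the transition state of the boat Z-alkene path, 2.19 Å, is longer than C3-C5, 2.15 Å.

How far along the path do these saddle points stand? For this and for the charges, bond orders are Wiberg bond orders in the IAO basis and charges are IAO charges, at B3LYP-D3(BJ)/def2-SVP. In the calculation, the transition state is central in all four paths.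

Now the atoms of the breaking bond. The chair E-alkene path carries 0.18 e on C3 at the transition state of the chair E-alkene path and -0.31 e on C5. The boat E-alkene path carries 0.18 e on C3 at the transition state of the boat E-alkene path and -0.33 e on C5. For the atoms of the forming bond, the chair Z-alkene path has -0.24 e on C4 at the transition state of the chair Z-alkene path and -0.30 e on C1. The boat Z-alkene path has -0.25 e on C4 at the transition state of the boat Z-alkene path and -0.31 e on C1.

The energies come next, and energies are given in electronic energy at ωB97M-V/def2-TZVP//B3LYP-D3(BJ)/def2-SVP in the gas phase and a barrier is counted from the reactant at its lowest located minimum, unless something else is named. The four paths come out in rising order of the barrier in electronic energy above the reactant at its lowest located minimum at ωB97M-V/def2-TZVP//B3LYP-D3(BJ)/def2-SVP in the gas phase: the chair E-alkene path, 39.8 kcal/mol, and the chair Z-alkene path, 40.4 kcal/mol, about the same; the boat Z-alkene path, 45.9 kcal/mol, and the boat E-alkene path, 46.3 kcal/mol, about the same. Between the two chair paths, the barrier in electronic energy above the reactant at its lowest located minimum at ωB97M-V/def2-TZVP//B3LYP-D3(BJ)/def2-SVP in the gas phase of the chair Z-alkene path and that of the chair E-alkene path lie 0.6 kcal/mol apart, which counts as about the same. The chair E-alkene path and the chair Z-alkene path lie too close to name a winner. Beside the chair E-alkene path, the barrier in electronic energy above the reactant at its lowest located minimum at ωB97M-V/def2-TZVP//B3LYP-D3(BJ)/def2-SVP in the gas phase of the boat Z-alkene path lies 6.1 kcal/mol above that of the chair E-alkene path. In the same comparison, the barrier in electronic energy above the reactant at its lowest located minimum at ωB97M-V/def2-TZVP//B3LYP-D3(BJ)/def2-SVP in the gas phase of the boat E-alkene path lies 6.5 kcal/mol above that of the chair E-alkene path.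

The geometries come with barriers of their own. The chair E-alkene path has a 34.2 kcal/mol barrier in electronic energy above the reactant at its lowest located minimum at B3LYP-D3(BJ)/def2-SVP in the gas phase on the chair E-alkene path. The chair Z-alkene path has a 35.0 kcal/mol barrier in electronic energy above the reactant at its lowest located minimum at B3LYP-D3(BJ)/def2-SVP in the gas phase on the chair Z-alkene path. The boat Z-alkene path has a 39.6 kcal/mol barrier in electronic energy above the reactant at its lowest located minimum at B3LYP-D3(BJ)/def2-SVP in the gas phase on the boat Z-alkene path. The boat E-alkene path has a 40.1 kcal/mol barrier in electronic energy above the reactant at its lowest located minimum at B3LYP-D3(BJ)/def2-SVP in the gas phase on the boat E-alkene path.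

For the products, in rising order of the reaction energy in electronic energy between the reactant and the product, each at its lowest located minimum at ωB97M-V/def2-TZVP//B3LYP-D3(BJ)/def2-SVP in the gas phase: the boat Z-alkene path, 0.4 kcal/mol, and the chair Z-alkene path, 0.4 kcal/mol, and the boat E-alkene path, 0.7 kcal/mol, and the chair E-alkene path, 0.7 kcal/mol, about the same.

Back at the saddle points, the distances can be set in a row, one bond at a time. For the forming bond, in rising order of the length of C4-C1 at the transition state: the chair Z-alkene path, 2.05 Å, and the chair E-alkene path, 2.06 Å, about the same; the boat E-alkene path, 2.17 Å, and the boat Z-alkene path, 2.19 Å, about the same. For the breaking bond, in rising order of the length of C3-C5 at the transition state: the chair E-alkene path, 2.03 Å, and the chair Z-alkene path, 2.03 Å, about the same; the boat E-alkene path, 2.14 Å, and the boat Z-alkene path, 2.15 Å, about the same.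

Does the C4-C1 distance at the transition state go along with the barrier here?

Among the four paths, in every pair that differs in both, the lower barrier in electronic energy above the reactant at its lowest located minimum at ωB97M-V/def2-TZVP//B3LYP-D3(BJ)/def2-SVP in the gas phase goes with the shorter C4-C1 distance at the transition state.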